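Which carbon of the alkyne ends up on sulfur when `O=Cc1cccc(C#[N+][S-])c1` meets `C#CBr`?

That is a good thing to ask, and we can take it one step at a time. Both paths start from the same two molecules, and what differs between them is which alkyne carbon goes to which end of the other molecule. Let us put labels on the atoms: `O=Cc1cccc([C:3]#[N+:9][S-:2])c1` and `Br[C:1]#[CH:7]`. In the molecule with sulfur, C3 carries the benzene ring with its aldehyde group, C3 is triple-bonded to N9, and N9 is bonded to S2. The drawing gives N9 a formal positive charge and S2 a formal negative one. In the alkyne, C1 bears the bromine, C7 bears the hydrogen, and a triple bond joins the two.

Now the fork. On the path named substituted carbon at carbon, the bromine-bearing C1 goes to C3 and C7 goes to sulfur: `O=Cc1cccc([C:3]#[N+:9][S-:2])c1.Br[C:1]#[CH:7]>>O=Cc1cccc(-[c:3]2[n:9][s:2][cH:7][c:1]2Br)c1`. Here C3-C1 forms and S2-C7 forms. On the path named substituted carbon at sulfur, the alkyne comes the other way round: `O=Cc1cccc([C:3]#[N+:9][S-:2])c1.Br[C:1]#[CH:7]>>O=Cc1cccc(-[c:3]2[n:9][s:2][c:1](Br)[cH:7]2)c1`. Here C3-C7 forms and S2-C1 forms. Each path makes two new bonds and closes a five-membered ring. The products differ in one place: the bromine stands on the ring carbon next to the benzene-bearing carbon in `O=Cc1cccc(-c2nscc2Br)c1`, and on the ring carbon next to sulfur in `O=Cc1cccc(-c2cc(Br)sn2)c1`.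

Three things are open. How far have the new bonds come at each transition state? How high is each barrier? And what tells the two transition states apart?

To follow the bonds we need a yardstick: bond orders are Wiberg bond orders in the IAO basis and charges are IAO charges, at B3LYP-D3(BJ)/def2-SVP. Take the path that joins C1 to C3. C3-C1 stands at 17% of its change in bond order at the transition state of the substituted carbon at carbon path, and S2-C7 stands at 20% of its change in bond order. Which of these two bonds has come further? At the transition state of the substituted carbon at carbon path, S2-C7 and C3-C1 are about equally far along. Now the path that joins C7 to C3. C3-C7 stands at 18% of its change in bond order at the transition state of the substituted carbon at sulfur path, and S2-C1 stands at 16% of its change in bond order. Put the same question to this pair. At the transition state of the substituted carbon at sulfur path, C3-C7 and S2-C1 are about equally far along. Where along the reaction do the two saddle points stand? The transition state is early in both paths.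

Now we can turn to the heights. What follows is electronic energy at ωB97M-V/def2-TZVP on geometries from B3LYP-D3(BJ)/def2-SVP in the gas phase wherever nothing else is named, with each barrier counted from the separated molecules. Set the two paths side by side: from the substituted carbon at sulfur path to the substituted carbon at carbon path the barrier in electronic energy above the separated molecules at ωB97M-V/def2-TZVP//B3LYP-D3(BJ)/def2-SVP in the gas phase goes down by 1.1 kcal/mol, from 11.8 kcal/mol to 10.7 kcal/mol. With that gap, the substituted carbon at carbon path is favoured over the substituted carbon at sulfur path, of the paths computed.

What differs at the two transition states? Look at the two atoms that are bond ends on both paths, C3 and S2. The two paths are about the same in the charge on C3 and the charge on S2, all at the transition state. Then come the two alkyne carbons, which swap partners between the paths. The calculation has -0.22 e on C1 at the transition state of the substituted carbon at carbon path, with -0.20 e on C7. On the rival path there is -0.25 e on C7 at the transition state of the substituted carbon at sulfur path, with -0.17 e on C1.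

And the two products, set against the starting molecules? The reaction energy in electronic energy between the separate, relaxed molecules of the two sides at ωB97M-V/def2-TZVP//B3LYP-D3(BJ)/def2-SVP in the gas phase on the substituted carbon at sulfur path, -92.2 kcal/mol, and that on the substituted carbon at carbon path, -91.5 kcal/mol, are about the same. How do the two barriers compare with the method used for the geometries? The barrier in electronic energy above the separated molecules at B3LYP-D3(BJ)/def2-SVP in the gas phase on the substituted carbon at sulfur path, 7.9 kcal/mol, and that on the substituted carbon at carbon path, 7.2 kcal/mol, are about the same.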